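`[Au+:2]<-1(<-[P:4](c2c(-c3c(cccc3OC)OC)cccc2)(C2CCCCC2)C2CCCCC2)<-[C:1](#[C:3]1C)c1c([NH2:5])c(ccc1)-c1cc(-c2ccco2)n[nH]1`

Phosphorus P4 stays on gold Au2, the methyl stays on C3, and the benzene ring keeps its amino nitrogen N5 and its furyl-substituted pyrazolyl group. The step is `[Au+:2]<-1(<-[P:4](c2c(-c3c(cccc3OC)OC)cccc2)(C2CCCCC2)C2CCCCC2)<-[C:1](#[C:3]1C)c1c([NH2:5])c(ccc1)-c1cc(-c2ccco2)n[nH]1>>[Au:2]([C:1]1=[C:3](C)[NH2+:5]c2c(-c3cc(n[nH]3)-c3ccco3)cccc21)<-[P:4](c1c(cccc1)-c1c(cccc1OC)OC)(C1CCCCC1)C1CCCCC1`. At the start Au2 carries a dimethoxybiphenylyl dicyclohexylphosphine, and the alkyne C1-C3 lends its electrons side-on to the same gold. What happens here is the closure of a five-membered ring by a neighbouring heteroatom on a gold-bound alkyne. As drawn, C3-N5 forms while Au2-C3 breaks. A neural network potential named OrbMol v2 produced both energies and geometries. The system bears one positive charge, and no counterion was included.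

The forecaster was given the drawing, the kind of step, the method and a note on the starting form, and no number. The forecaster pictured N5 reaching across the alkyne to C3 while gold slid onto C1, an endo closure held back by the rigid benzene ring. The aryl group on C1 seemed to help gold sit there yet to place positive charge at the wrong end, while the methyl made C3 the electrophilic carbon at the cost of some crowding. N5 looked a weak nucleophile, its electrons shared with the ring, and the electron-rich phosphine was taken to temper the electrophilicity of the alkyne, which pointed to a moderate barrier. Trading an alkyne pi bond for a carbon-nitrogen sigma bond and a vinyl-gold bond looked favourable, but a localised ammonium centre with nothing to relieve it, the lost aniline conjugation and some ring strain were judged to leave only a modest release of energy. The forecaster reasoned that a poor nucleophile on a strained approach pointed to a fairly late saddle point, with the contact between gold and C3 already well stretched there.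

The calculation follows these atoms along the step. At the top of the barrier C3-N5 is 2.23 Å, in the final form 1.51 Å. For C3-N5 in the transition structure the guess was 2.00 Å, 0.23 Å too short. Au2-C3 passes from 2.30 Å through 2.77 Å at the top of the barrier to 3.07 Å. The forecast of 2.72 Å for Au2-C3 at the saddle proved 0.05 Å too short. Au2-C1 goes from 2.30 Å through 2.10 Å at the top of the barrier to 2.06 Å, and C1-C3 goes from 1.22 Å through 1.26 Å at the top of the barrier to 1.33 Å. The angle Au2-C1-C3 passes from 74° through 108° at the top of the barrier to 128°. At the top of the barrier the angle P4-Au2-C1 is 174°, in the final form 177°. The new ring holds C1, C3, N5 and two carbons of the benzene ring. OrbMol v2 aims to copy ωB97M-V/def2-TZVPD, and a small network trained at this level on similar steps corrected its electronic energies. The electronic energies hold no zero-point energy. The measure is gas-phase electronic energy, from the starting minimum. The path makes a climb of 18.8 kcal/mol to the saddle point. The barrier belongs to one starting conformer. For the barrier the guess was 15.0 kcal/mol, 3.8 kcal/mol too low. The end lies 1.6 kcal/mol below the start, and the final form faces an activation barrier of 20.4 kcal/mol for the way back. The guess of -6.0 kcal/mol for end minus start turned out 4.4 kcal/mol too low.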